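What could the forecaster see, and what not? It saw the two reactants, `[H]/[N:2]=[C:5](\C)[CH:3]=[CH2:6]` and `O=[CH:11][NH2:10]`, the two products, `C[C:5]1([NH2:2])[CH2:6][CH2:3]1` and `O=[C:11]=[NH:10]`, and which bonds change. It saw no length, no bond order and no energy. As drawn, three bonds form: C3-H11, N2-H10 and C5-C6, the third of which makes a three-membered ring in the amine product. Two bonds break, C11-H11 and N10-H10, both in the amide reactant.

How high would the barrier be? The forecaster reasoned that C3 would be a poor acceptor for a hydrogen atom. It expected that making the ring bond would demand a strong twist of the vinyl group out of conjugation. The forecaster thought that the formyl hydrogen would be strongly bound and would carry little hydride character. With many bonds changing at once, it expected a very high barrier.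

Where would the two hydrogen atoms stand? The forecaster judged that handing H10 to the basic imine nitrogen should be the easy part, and it expected H10 to be substantially moved at the saddle point, with its old bond to N10 stretched. The forecaster thought that the transfer of H11 should be the hard part, and it expected H11 to lie roughly in the middle between its two carbon atoms. From one hydrogen largely handed over, the other partly so, and a very high barrier, the forecaster concluded that the transition state would be late.

What has to be known before any number can be weighed is whose number it is.

Bond orders (Wiberg, IAO basis) and IAO charges are ours, at B3LYP-D3(BJ)/def2-SVP on the geometries of the RGD1 data set. The saddle point and the energies are that set's own: electronic energies at B3LYP-D3/TZVP in the gas phase, each side as the set optimised it, each molecule on its own. The set assigned the saddle point to this reaction with a trained classifier, and it reports no path followed from it at a DFT level.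

Begin with H11, the hydrogen between two carbon atoms. How close is it to its new partner? The optimised saddle point has C3-H11 measuring 1.28 Å at the transition state and C11-H11 measuring 1.45 Å. On the forming bond, the forecast of 1.40 Å for C3-H11 is 0.12 Å longer than the calculated value and counts as a hit. A length alone says nothing on how much bonding stands there, and the bond orders speak to that: a C3-H11 bond order of 0.55 stands beside a C11-H11 bond order of 0.34.

Next comes H10, between the two nitrogen atoms. The same geometry shows N10-H10 measuring 1.80 Å and N2-H10 measuring 1.05 Å. For the breaking bond: the forecast of 1.50 Å for N10-H10 is 0.30 Å shorter than the calculated value. In bond orders, the bond order of N10-H10 at the transition state, 0.14, is smaller than that of C11-H11, 0.34.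

What of the ring bond? In the computed structure one finds C5-C6 measuring 2.22 Å at the transition state, with a C5-C6 bond order of 0.28. Set against the carbon-bound hydrogen, C3-H11 is further along than C5-C6 at the transition state.

How far has each bond come, as a share of its own change between reactant and product? For the bonds of H10, N10-H10 has made 85% of its change in bond order at the transition state, and N2-H10 has made 81% of its change in bond order. For those of H11, C11-H11 has made 62% of its change in bond order, and C3-H11 has made 58% of its change in bond order. For the ring, C5-C6 has made 29% of its change in bond order. Over all five, on average the several forming and breaking bonds stand at 63% of their change in bond order. On the place of the saddle point between the two sides, the blind forecast that the transition state would be late holds: the transition state is late.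

Only now the energies. How do the two sides compare? The data set's energies yield a reaction energy of 5.7 kcal/mol. The way back has a 52.9 kcal/mol reverse barrier above the separate products. How high is the forward climb? The calculation gives a barrier of 58.6 kcal/mol above the separate reactants. The blind forecast of 80.0 kcal/mol for the barrier lies 21.4 kcal/mol over the calculated value. A second calculation, at the more reliable ωB97M-V/def2-TZVP//B3LYP-D3(BJ)/def2-SVP and with each molecule at its lowest located minimum, gives this step a forward barrier of 67.6 kcal/mol and a reaction energy of +0.7 kcal/mol.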